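A: Take the structures as drawn: `O=S(N1CCC(CC1)N1CCCC[C@@H]1CCOC[C:2]#[CH:7])(c1ccccc1)=O.[N+:9](=[N-:3])=[N:8]c1ccc(OC)cc1>>C1CC[C@@H](N(C2CCN(S(=O)(c3ccccc3)=O)CC2)C1)CCOC[c:2]1[cH:7][n:8]([n:9][n:3]1)-c1ccc(OC)cc1`. The forecaster thought that both new bonds should form in one slightly asynchronous event.

B: Which bonds are those?

A: C7-N8 and C2-N3 form, and the drawn product holds both. As drawn, the step is a cycloaddition of an azide to a terminal alkyne that gives the 1,4-triazole.

B: What did the forecaster make of the barrier?

A: It reasoned that bending the azide and the alkyne out of linearity would dominate the barrier. The forecaster judged that this distortion cost would be large.

B: And the substituents? The substrate carries a long arm with a sulfonyl group on a piperidine ring, and the anisyl azide carries a methoxy group.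

A: The forecaster judged that the propargylic ether oxygen would have a small effect. It expected the methoxy group to have little influence on the barrier. It thought that the sulfonyl portion of the substrate should matter only slightly.

B: How did it picture the transition state?

A: The forecaster reasoned that a strongly exothermic step should have an early transition state. It expected both forming bonds to be long there.

B: Any difference between the two bonds?

A: The forecaster expected the asynchrony to be modest. It thought that the terminal carbon C7 could come close to N8. The forecaster reasoned that the ether arm on C2 should keep N3 at a slightly greater distance.

B: What does the calculation give?

A: Both energies and geometries rest on a neural network potential, OrbMol v2. The potential approximates ωB97M-V with def2-TZVPD. A small network taught on related steps at the potential's target DFT level corrected both geometries and energies. Barriers are counted from the complex of the two partners, as gas-phase electronic energy.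

B: How high is the barrier, then?

A: The calculation yields a barrier that comes to 22.8 kcal/mol. The blind forecast of 21.0 kcal/mol for the barrier lay 1.8 kcal/mol too low. One conformer and arrangement of the partners was followed, and a lower one is not ruled out.

B: And the energy of the whole step?

A: The step comes with a reaction energy of -70.9 kcal/mol from start to end of the path.

B: How far have the bonds changed at the saddle point?

A: The charges and the Wiberg bond orders were computed with GFN2-xTB. The new bonds stand at a C7-N8 bond order of 0.25 in the transition structure and a C2-N3 bond order of 0.27.

B: And the bonds of the two partners?

A: The alkyne unit shows a C7-C2 bond order of 2.58. The azide unit shows an N8-N9 bond order of 1.44, with an N9-N3 bond order of 2.08.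

B: What do the new bonds measure in the product?

A: There the computed structure has C7-N8 at 1.35 Å at the path's end, with C2-N3 at 1.36 Å at the product end.

B: And at the transition state?

A: The optimised saddle point shows C7-N8 at 2.13 Å at the saddle point. The forecast of 2.12 Å for C7-N8 was 0.01 Å too short.

B: The other bond?

A: The same structure holds C2-N3 at 2.15 Å at the saddle point. The guess of 2.22 Å for C2-N3 lay 0.07 Å too long.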